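How high is the barrier when one aromatic ring swings past another on a single bond, and does that height change from one scaffold to the next? I put that question to a pair of drawings this week, and the answer starts with reading them slowly, atom by atom.

Molecule A is `CO[c:7]1ccc[cH:1][c:5]1-[c:8]1[n:2]([CH:3](C)C)c2c([n:6]1)C(=O)N(c1cccc(Cl)c1F)[C@H]2c1ccc(Cl)cc1C`, and molecule B is `COc1c[cH:12][c:14](-[c:15]2[n:9]c(SC)s[c:11]2-[c:16]2ccc(Cl)cc2)[c:13](O[CH3:10])c1OC`. Each shows a turn about the single bond between two aromatic rings, through the point where they lie in one plane.

In molecule A, a benzene ring sits on an imidazole, and that imidazole is fused to a five-membered lactam ring. Around C8-C5 of molecule A, N2 bears a branched alkyl carbon, N6 is bare, C7 bears a methoxy group and C1 bears a hydrogen. In molecule B, a benzene ring sits on a thiazole, a ring holding both sulfur and nitrogen. Around C14-C15 of molecule B, C11 bears an aryl ring, N9 is bare, C13 bears a methoxy group and C12 bears a hydrogen. Lay those descriptions side by side: the benzene flanks read alike, as does the bare nitrogen, and the difference sits at the remaining flank of the five-membered ring.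

Then look farther out. The lactam nitrogen of molecule A carries a phenyl ring with chlorine and fluorine on it, and the ring carbon beside that nitrogen carries a phenyl ring with chlorine and a methyl group. Molecule B has a methylthio group on the thiazole carbon between nitrogen and sulfur, and further methoxy groups run along its benzene ring. More than the nearest groups differs between them.

Now walk each benzene ring through the plane of its partner, where every flank of one ring has to pass a flank of the other. Going through the plane brings N2 of molecule A past C1 and N6 past C7. At the transition state C13 of molecule B faces N9 and C12 faces C11.

Before any figure, here are the terms of the calculation. The medium is the gas phase, the energy electronic, the zero the starting minimum. Behind the numbers is a neural network potential, OrbMol v2, built to match ωB97M-V/def2-TZVPD; each barrier comes from one starting conformer only. In each case one way over the top was computed, and others may exist.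

Take molecule A first. The twist of one ring against the other of molecule A moves from about 60° through 9° at the transition state to about 60°. H3···H1 of molecule A closes to 1.70 Å at the transition state. The whole passage costs a climb of 14.0 kcal/mol to the saddle point for molecule A. The two minima of molecule A lie 0.0 kcal/mol apart, too little to call one the lower.

Then take molecule B, where the aryl ring on the thiazole has a part to play. The angle between the two ring planes of molecule B goes from about 60° in the form it leaves to 1° at the transition state and to about 55° in the form it reaches. At the transition state H10···N9 of molecule B is down to 2.66 Å. C11-C16 of molecule B turns as well on the way. The passage here asks for a climb of 7.3 kcal/mol to the saddle point for molecule B. The step of molecule B ends 1.5 kcal/mol above where it began.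

Set side by side, the pair comes down to a single line for your notes. Molecule B passes over a barrier 6.7 kcal/mol lower than that of molecule A.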